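`[H]/N=[CH:9]\[N:7](C)/[C:1](C)=[CH:8]\C`

Take the bonds to be made and broken, C9-C8 and N7-C9, and read them on the reaction as drawn: `[H]/N=[CH:9]\[N:7](C)/[C:1](C)=[CH:8]\C>>[H]/N=[CH:9]\[CH:8](C)/[C:1](C)=[N:7]\C`. This step is classed by the bonds that change in it: a carbon-carbon bond forms, a carbon-nitrogen bond breaks, a carbon-nitrogen single bond becomes a double bond and a carbon-carbon double bond becomes a single bond; the other members are steps that start from one molecule, taken from two public data sets and computed anew, that share this pattern. Of a structure only the changing bonds, and which of them have an atom in common, decide on membership; 10 non-hydrogen atoms is the largest member's size. What is the reactant, then? It is one open chain. At one end stands a nitrogen bearing hydrogen, doubly bonded to C9, and C9 carries one hydrogen of its own. C9 is joined by a single bond to N7, and N7 carries a methyl group and C1. C1 has a methyl group too and a double bond to C8, and C8 bears one hydrogen and one methyl group. Which atom does C9 end up on, as you read the drawing? On C8, at the other end of that double bond. C9-C8 forms and N7-C9 breaks in the same step, N7-C1 rises to a double bond and C1-C8 drops to a single bond. At the saddle point C9, N7, C1 and C8 form a ring of four atoms. What is new in the product? C8 bears C9, its hydrogen, its methyl group and C1 on four single bonds, and N7 carries its methyl group and a double bond to C1. The two barriers told here count from the minimum at the reactant end of the path; in this class one molecule passes through the saddle point; all at B3LYP-D3(BJ)/def2-SVP in the gas phase, the geometries and harmonic frequencies too. The energy that vibrations keep at absolute zero, the zero-point energy, differs between starting point and saddle point: that difference is added to the electronic barrier. This step's barrier goes from 81.5 kcal/mol in electronic energy to 78.1 kcal/mol with zero-point energy: by -3.4 kcal/mol. The class is counted over 194 steps: their median correction is -2.3 kcal/mol, and four in five of them fall between -3.1 kcal/mol and -1.6 kcal/mol; the step told here lies under that range. An estimate for a further step of the class: its electronic barrier with 2.3 kcal/mol taken off, give or take 0.8 kcal/mol; at least four counted steps in five bear that out. What the median correction gives here, 79.2 kcal/mol, misses the computed 78.1 kcal/mol by 1.1 kcal/mol: outside the margin.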